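On seeing `CC([C@H]1CC[C@@H](CC1)NC(c1cc2[n:9]cc(cc2nc1)OC)=O)(O)C.C([CH2:8][Cl:3])(=O)NC>>C1[C@H](CC[C@H](C(C)(C)O)C1)NC(c1cc2c(cc(c[n+:9]2[CH2:8]C(NC)=O)OC)nc1)=O.[Cl-:3]`, the forecaster reasoned that the neutral partners would have to separate charge with nothing to stabilise it but the attraction between the ring cation and chloride.

The drawing shows an SN2 attack on an alkyl halide by a pyridine-type nitrogen.

As drawn, N9 is a ring nitrogen of a fused bicyclic system and C8 is a methylene carbon between Cl3 and the amide carbonyl. N9-C8 forms and C8-Cl3 breaks. In the drawn product N9 bears a formal positive charge and Cl3 stands alone as chloride.

The forecaster argued that the neighbouring amide carbonyl should activate C8. The hydrogen on the amide nitrogen was expected to lean towards the departing chloride and give it some support. Both effects should lower the barrier compared with a simple alkyl chloride. Against this the forecaster judged N9 a weak nucleophile. The forecaster thought that the further ring nitrogen and the carboxamide group would withdraw electrons from the system. The large polarisable ring system should help to spread the developing positive charge. From these opposing effects the forecaster inferred a value for the barrier.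

The forecaster expected the C8-Cl3 bond to be clearly stretched at the saddle point. The forecaster reasoned that separated charge would be poorly stabilised, so that considerable N9-C8 bonding would be needed before chloride could leave. The activated carbon and the amide hydrogen should keep the transition state from becoming extremely late.

The calculation can now speak to these questions one at a time.

Geometries and energies are those of OrbMol v2 (a neural network potential).

The measure is gas-phase electronic energy, from the complex of both partners, unless said otherwise.

The height of the step comes first, and the calculation yields a 27.9 kcal/mol barrier. The path was traced from one initial conformer.

The blind forecast of 27.0 kcal/mol for the barrier lies 0.9 kcal/mol under the calculated value.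

The leaving chlorine is next, with C8-Cl3 measuring 1.80 Å at the start of the path and a C8-Cl3 distance of 2.36 Å at the saddle.

The guess of 2.32 Å for C8-Cl3 is 0.04 Å shorter than the calculated value.

Charges and Wiberg bond orders were computed with GFN2-xTB.

The computed saddle point shows C8-Cl3 with a bond order of 0.46 at the saddle and N9-C8 with a bond order of 0.38. Around C8 the calculation records N9-C8-Cl3 at 172° at the transition state.

The forming bond remains, with N9-C8 of length 1.47 Å in the path's last minimum and an N9-C8 distance of 1.98 Å at the transition state.

The forecast of 1.98 Å for N9-C8 is exactly the calculated value. The potential approximates ωB97M-V/def2-TZVPD.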